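In `[CH2:2]=[N+:8]=[N-:7].c1coc(C[C:3]#[CH:6])n1>>c1coc(C[C:3]2=[CH:6][CH2:2][N:8]=[N:7]2)n1`, C3 of the alkyne carries no hydrogen but a methylene group, and that methylene is joined to the ring carbon that lies between the oxygen and the nitrogen of an oxazole ring. C6, the terminal carbon of the same triple bond, carries one hydrogen. The other molecule is diazomethane. Its carbon, C2, carries two hydrogens and no other group and is doubly bonded to N8, which bears a formal positive charge; N8 is in turn doubly bonded to the terminal nitrogen N7, which bears a formal negative charge. The two ends of the dipole each join one carbon of the alkyne: C2-C6 forms between the diazomethane carbon and the terminal alkyne carbon, and N7-C3 forms between the terminal nitrogen and the substituted alkyne carbon. At these atoms, C6-C3 drops to a double bond and C2-N8 drops to a single bond. The product contains a new ring of five atoms. In it C3 now bears N7, C6 now bears C2, and N8 and N7 carry no formal charge.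

31 reactions that we have computed ourselves make up a card (a summary in numbers, counted over reactions of one class) of this reaction's class: each is, as drawn, a 1,3-dipolar cycloaddition of a diazo compound to an alkyne; without exception they pair a diazo compound with a terminal alkyne; of each the card counts the path that bonds the substituted carbon of the alkyne to the nitrogen end of the dipole. The setting: electronic energy, ωB97M-V/def2-TZVP//B3LYP-D3(BJ)/def2-SVP, the gas phase; a barrier is measured from the separated molecules. From 10.4 kcal/mol to 18.7 kcal/mol run the middle eight tenths of the card's barriers; the median of all is 15.5 kcal/mol. On its own members, one left out at a time, the card's estimate errs by 2.5 kcal/mol on the mean and stays within two kcal/mol for 55% of them. This reaction's own estimate, made without it, is 15.4 kcal/mol. The calculation on this reaction itself puts the barrier at 15.8 kcal/mol. This barrier lies inside the span in which eight of ten of the card's barriers lie. By 0.4 kcal/mol the estimate is too low: a miss smaller than the card's mean error, 2.5 kcal/mol. At the saddle point, for C2-C6 eight of ten of the card's reactions have 2.17 Å to 2.25 Å, the card estimates 2.22 Å, and the calculation gives 2.24 Å; for N7-C3 eight of ten of the card's reactions have 2.26 Å to 2.41 Å, the card estimates 2.34 Å, and the calculation gives 2.38 Å.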